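A: The bonds to make and break are labelled in `C[Si](C)(C)O[C@H:5]1[CH:9]=[CH:2][O:7]1>>C[Si](C)(C)O/[CH:5]=[CH:9]/[CH:2]=[O:7]`. O7-C5 breaks. C9-C5 rises to a double bond, O7-C2 rises to a double bond, and C2-C9 drops to a single bond.

B: What do the reacting atoms form in the reactant?

A: A four-membered ring of C5, C9, C2 and O7, with the trimethylsilyloxy group on C5 and the ring's double bond between C2 and C9. The product is an open chain, with that group still on C5 and O7 now a carbonyl oxygen on C2.

B: How do you class the step?

A: As drawn, from left to right, this step is a four-electron ring opening of a 2H-oxete.

B: Where were the structures located?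

A: The saddle point and the minima on both sides were optimised at B3LYP-D3(BJ)/def2-SVP in the gas phase. Every other level here is a single point on those geometries.

B: Then two questions are open. How high is the saddle point where it was found, and how far does that number differ from level to level?

A: Unless something else is named, an energy here is an electronic energy at B3LYP-D3(BJ)/def2-SVP in the gas phase, and a barrier is counted from the reactant at its lowest located minimum. On that footing the calculation finds a 9.8 kcal/mol barrier in electronic energy above the reactant at its lowest located minimum at B3LYP-D3(BJ)/def2-SVP in the gas phase.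

B: Change only the basis set. What comes out?

A: On those geometries the calculation gives a 9.8 kcal/mol barrier in electronic energy above the reactant at its lowest located minimum at B3LYP-D3(BJ)/6-31G(d)//B3LYP-D3(BJ)/def2-SVP in the gas phase.

B: And with PBE0-D3(BJ)/def2-TZVP?

A: That calculation yields a 12.3 kcal/mol barrier in electronic energy above the reactant at its lowest located minimum at PBE0-D3(BJ)/def2-TZVP//B3LYP-D3(BJ)/def2-SVP in the gas phase.

B: What about ωB97X-D/def2-TZVP?

A: The saddle point there stands at a 13.1 kcal/mol barrier in electronic energy above the reactant at its lowest located minimum at ωB97X-D/def2-TZVP//B3LYP-D3(BJ)/def2-SVP in the gas phase.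

B: Now the two ends of the step. What separates reactant and product, taking the levels in the same order?

A: The optimised minima give a -29.8 kcal/mol reaction energy in electronic energy between the separate, relaxed molecules of the two sides at B3LYP-D3(BJ)/def2-SVP in the gas phase. On the same geometries, the next level brings a -29.1 kcal/mol reaction energy in electronic energy between the separate, relaxed molecules of the two sides at B3LYP-D3(BJ)/6-31G(d)//B3LYP-D3(BJ)/def2-SVP in the gas phase. The level after it brings a -24.9 kcal/mol reaction energy in electronic energy between the separate, relaxed molecules of the two sides at PBE0-D3(BJ)/def2-TZVP//B3LYP-D3(BJ)/def2-SVP in the gas phase. The last brings a -26.1 kcal/mol reaction energy in electronic energy between the separate, relaxed molecules of the two sides at ωB97X-D/def2-TZVP//B3LYP-D3(BJ)/def2-SVP in the gas phase.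

B: Back to the saddle point. What is the shift for the basis set alone?

A: In electronic energy in the gas phase, the change from B3LYP-D3(BJ)/def2-SVP to B3LYP-D3(BJ)/6-31G(d)//B3LYP-D3(BJ)/def2-SVP moves the barrier, counted from the reactant at its lowest located minimum, by 0.0 kcal/mol, which counts as about the same.

B: And for the next level?

A: In electronic energy in the gas phase, the change from B3LYP-D3(BJ)/def2-SVP to PBE0-D3(BJ)/def2-TZVP//B3LYP-D3(BJ)/def2-SVP raises the barrier, counted from the reactant at its lowest located minimum, by 2.5 kcal/mol.

B: And the last?

A: In electronic energy in the gas phase, the change from B3LYP-D3(BJ)/def2-SVP to ωB97X-D/def2-TZVP//B3LYP-D3(BJ)/def2-SVP raises the barrier, counted from the reactant at its lowest located minimum, by 3.3 kcal/mol.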